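`CC(C)/[C:9](C)=[N:7]/[CH2:4][O:5]C`

Four atoms make up the ring at the saddle point in which the bonds change, namely C9, N7, C4 and O5, and the reaction is drawn as `CC(C)/[C:9](C)=[N:7]/[CH2:4][O:5]C>>CC(C)[C:9](C)([N:7]=[CH2:4])[O:5]C`. What changes in this step is this: a carbon-oxygen bond forms, a carbon-oxygen bond breaks, a carbon-nitrogen single bond becomes a double bond and a carbon-nitrogen double bond becomes a single bond; the class of this step holds steps that start from one molecule, taken from a public data set and computed anew, that share one pattern of such changes with it. The sorting looks at the changing bonds and at which of them share an atom, at nothing beyond in the molecule; the members hold up to 9 non-hydrogen atoms. The reactant is an imine, and neither it nor the product carries a formal charge. C9 is the imine carbon: it carries a methyl group and an isopropyl group and is double-bonded to N7. N7 has one further neighbour, the methylene carbon C4. C4 in turn carries the oxygen O5, whose other bond goes to a methyl group. The four reacting atoms are joined in a row, with N7 and C4 lying between C9 and O5, and the reactant has no bond between those two end atoms. In this step C4-O5 breaks and C9-O5 forms, which gives O5 a new carbon partner. In the same step C9-N7 drops to a single bond and C4-N7 rises to a double bond. The product is new in two places: C9 is a saturated carbon bearing the methoxy group alongside its methyl group, its isopropyl group and N7, and C4 is a bare methylene end on N7. The two barriers are taken from the minimum at the reactant end of the path; one level serves throughout, B3LYP-D3(BJ)/def2-SVP, for geometries and harmonic frequencies too; free energies are for an ideal gas at 1 atm, 298.15 K; in this class one molecule passes through the saddle point. To the electronic barrier are added the changes in zero-point energy and thermal enthalpy and the entropy term, which is minus the temperature times the change in entropy. For this step the calculation gives 60.4 kcal/mol in electronic energy and 58.7 kcal/mol in free energy: its correction is -1.7 kcal/mol. Over 66 counted steps of the class: a median correction of -1.5 kcal/mol, -2.9 kcal/mol to -0.5 kcal/mol for four in five; this step's correction lies inside that range. With only the electronic barrier of a further step in hand: take off 1.5 kcal/mol, keep 1.4 kcal/mol as margin; at least four of five counted steps lay inside. Applied here the rule yields 58.9 kcal/mol, the calculation 58.7 kcal/mol; that leaves 0.2 kcal/mol, which is inside the margin.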